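The first look falls on the drawn reaction, `C[CH:3](C)[C@@H:5](C=O)[O:7][CH:2]=[O:1]>>C[C:3](C)=[CH:5]C=O.[O:7]=[CH:2][OH:1]`. The forecaster thought at once of a six-membered cyclic transfer that would carry H3 from C3 to O1. As drawn, from left to right, this step is an ester pyrolysis (syn elimination of an acid from a carboxylic or carbonic ester).

The reactant `C[CH:3](C)[C@@H:5](C=O)[O:7][CH:2]=[O:1]` is a formate ester. C5 carries O7 of the formate, an aldehyde group, one hydrogen and C3, and C3 carries two methyl groups and H3. O7 is joined to C2, and C2 bears the carbonyl oxygen O1 and one hydrogen of its own. The chain H3, C3, C5, O7, C2, O1 counts six atoms, so H3 can reach O1 by closing a ring. In the drawing H3-O1 forms, and H3-C3 and C5-O7 break. On the product side C3-C5 rises to a double bond, O7-C2 rises to a double bond and C2-O1 drops to a single bond. The products are the enal `CC(C)=CC=O` and formic acid `O=CO`.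

The forecaster reasoned that C5 would take on partial positive character because C5-O7 would cleave with a heterolytic flavour. It reasoned that the aldehyde group on C5 would resist that charge and push the barrier up. The two methyl groups on C3 should stabilize positive character spreading onto that carbon and loosen H3-C3, and that effect should lower the barrier. The forecaster expected some conjugation of the enal to be felt at the transition state. The forecaster judged these opposing effects against each other to reach a figure for the barrier. For the geometry it expected a stretched C5-O7 and H3 standing about midway between C3 and O1. It guessed one length for C5-O7 and one for H3-O1. It reasoned that this balance would put the transition state in the central region of the path.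

Now the calculation. The setting, unless another is named: enthalpy, ωB97M-V/def2-TZVP//B3LYP-D3(BJ)/def2-SVP, the gas phase, with a barrier measured from the minimum at the reactant end of the path. In the calculation, the path has a single stage. For the height of the climb, one set of structures, the saddle point and the minima on both sides as optimised at B3LYP-D3(BJ)/def2-SVP, gives a barrier in enthalpy above the minimum at the reactant end of the path in the gas phase of 45.1 kcal/mol at B3LYP-D3(BJ)/def2-SVP, 53.5 kcal/mol at M06-2X/6-311+G(d,p), 47.2 kcal/mol at PBE0-D3(BJ)/def2-TZVP, 50.1 kcal/mol at ωB97X-D/6-311+G(d,p) and 50.9 kcal/mol at ωB97M-V/def2-TZVP. The blind forecast of 44.0 kcal/mol for the barrier in enthalpy above the minimum at the reactant end of the path at ωB97M-V/def2-TZVP//B3LYP-D3(BJ)/def2-SVP in the gas phase came out 6.9 kcal/mol too low. The overall balance of the step is a reaction energy that comes to 5.4 kcal/mol in enthalpy between the minima at the two ends of the path at ωB97M-V/def2-TZVP//B3LYP-D3(BJ)/def2-SVP in the gas phase.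

The geometry comes next. The optimised transition state has the reacting atoms in a ring of six atoms, and the non-reacting carbonyl group on C5 is s-cis, with its oxygen on the same side of its bond to C5 as the forming double bond C3-C5. Around C3-C5 the structure has an angle H3-C3-C5-O7 of -11° at the transition state. The carbon-oxygen bond runs from C5-O7 at 1.44 Å at the reactant end of the path to C5-O7 at 2.06 Å at the transition state. The forecast of 2.05 Å for C5-O7 came out 0.01 Å too short, which counts as a hit. The carbon-hydrogen bond runs from H3-C3 at 1.10 Å at the reactant end of the path to H3-C3 at 1.25 Å at the transition state. The new oxygen-hydrogen bond ends with H3-O1 at 0.98 Å at the product end of the path, set against H3-O1 at 1.41 Å at the transition state. The forecast of 1.30 Å for H3-O1 came out 0.11 Å too short.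

Lengths give way to electron counts. Charges are IAO charges and bond orders are Wiberg bond orders in the IAO basis, at B3LYP-D3(BJ)/def2-SVP. The bond order of C5-O7 at the transition state, 0.33, is smaller than that of H3-C3, 0.51. Beside these stands H3-O1 with a bond order of 0.29 at the transition state. The heavy-atom frame shows C3-C5 with a bond order of 1.29, O7-C2 with a bond order of 1.44 and C2-O1 with a bond order of 1.50. Counted as progress, C5-O7 stands at 63% of its change in bond order, and H3-C3 stands at 46% of its change in bond order. In the same count, H3-O1 stands at 36% of its change in bond order, and on average the three forming and breaking bonds stand at 48% of their change in bond order. The three bonds share a synchronicity of 0.85 at the transition state. The blind forecast that the transition state would be central holds: the saddle point is central.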